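I start with what is drawn. The diene `[CH2:9]=[CH:5][C:2](=[CH2:8])Cl` carries a chlorine on C2; its ends C8 and C9 are plain methylene groups. The alkene `CO/[CH:4]=[CH:1]/C=O` has a methoxy group on C4 and an aldehyde group on C1. C9-C4 forms and C8-C1 forms, so a cyclohexene closes. C5-C2 rises to a double bond, while C9-C5, C2-C8 and C4-C1 drop to single bonds. The reacting atoms form a ring of six at the saddle point, exo, with the aldehyde's carbonyl group s-cis to the C4-C1 double bond.

How high is the climb? The forecaster reasoned that the methoxy group pushes electron density toward the aldehyde-bearing carbon. It reasoned that this should blunt the help the aldehyde would give. The forecaster expected the barrier to sit above that of a bare enal. For the reaction energy the forecaster thought of two pi bonds traded for two sigma bonds, and it thought that the lost conjugation of methoxy group, alkene and aldehyde would cost something.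

I need a convention: barriers are counted from the separated molecules; unless something else is named they are given in electronic energy, in the gas phase, at ωB97M-V/def2-TZVP//B3LYP-D3(BJ)/def2-SVP. At the saddle point I find a barrier of 24.2 kcal/mol in electronic energy above the separated molecules at ωB97M-V/def2-TZVP//B3LYP-D3(BJ)/def2-SVP in the gas phase. The blind forecast of 22.5 kcal/mol for the barrier in electronic energy above the separated molecules at ωB97M-V/def2-TZVP//B3LYP-D3(BJ)/def2-SVP in the gas phase lies 1.7 kcal/mol under the calculated value and counts as a hit. On the energy of the whole step, the blind forecast of -36.0 kcal/mol for the reaction energy in electronic energy between the separate, relaxed molecules of the two sides at ωB97M-V/def2-TZVP//B3LYP-D3(BJ)/def2-SVP in the gas phase lies 2.9 kcal/mol over the calculated value.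

Now I change the kind of energy, one at a time. Zero-point energy comes next: going from electronic energy to electronic energy with zero-point energy at B3LYP-D3(BJ)/def2-SVP in the gas phase raises the barrier, counted from the separated molecules, by 1.6 kcal/mol. With enthalpy, going from electronic energy to enthalpy at B3LYP-D3(BJ)/def2-SVP in the gas phase moves the barrier, counted from the separated molecules, by 0.8 kcal/mol, which counts as about the same. The free energy is the next stop, and going from electronic energy to free energy (harmonic, 1 atm) at B3LYP-D3(BJ)/def2-SVP in the gas phase raises the barrier, counted from the separated molecules, by 15.0 kcal/mol. Then the low modes. After Grimme, each vibration's entropy lies between that of a harmonic oscillator and that of a free rotor, closer to the rotor the softer the vibration, while zero-point energy and enthalpy stay harmonic. Treated this way, going from electronic energy to free energy (low modes after Grimme, 1 atm) at B3LYP-D3(BJ)/def2-SVP in the gas phase raises the barrier, counted from the separated molecules, by 15.4 kcal/mol.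

I turn to the level of theory, on fixed geometries: keeping the structures of the saddle point and of the minima on both sides as B3LYP-D3(BJ)/def2-SVP gave them, the barrier in electronic energy above the separated molecules in the gas phase is 17.0 kcal/mol at B3LYP-D3(BJ)/def2-SVP, 22.2 kcal/mol at B3LYP-D3(BJ)/def2-TZVP, 21.0 kcal/mol at M06-2X/6-311+G(d,p) and 24.2 kcal/mol at ωB97M-V/def2-TZVP. Against the geometry's own level, going from B3LYP-D3(BJ)/def2-SVP to B3LYP-D3(BJ)/def2-TZVP//B3LYP-D3(BJ)/def2-SVP, in electronic energy in the gas phase, raises the barrier, counted from the separated molecules, by 5.2 kcal/mol. Likewise, going from B3LYP-D3(BJ)/def2-SVP to M06-2X/6-311+G(d,p)//B3LYP-D3(BJ)/def2-SVP, in electronic energy in the gas phase, raises the barrier, counted from the separated molecules, by 4.0 kcal/mol.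

Solvent models follow. For toluene, going from the gas phase to a conductor-like polarizable continuum model of toluene at B3LYP-D3(BJ)/def2-SVP, in electronic energy, raises the barrier, counted from the separated molecules, by 1.3 kcal/mol. For acetonitrile, going from the gas phase to a conductor-like polarizable continuum model of acetonitrile at B3LYP-D3(BJ)/def2-SVP, in electronic energy, raises the barrier, counted from the separated molecules, by 2.4 kcal/mol. With the other model, going from the gas phase to the SMD (solvation model based on density) continuum model of acetonitrile at B3LYP-D3(BJ)/def2-SVP, in electronic energy, raises the barrier, counted from the separated molecules, by 1.7 kcal/mol.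

I close on the standard state, where the same saddle point has a barrier of 37.7 kcal/mol in free energy (low modes after Grimme, 1 M) above the separated molecules at ωB97M-V/def2-TZVP//B3LYP-D3(BJ)/def2-SVP in the gas phase.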